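`COc1ccccc1[C:8](=[O:6])[CH2:1][B:7](C)C`

Question: how high is the barrier of the step drawn below at each of several levels of theory, and how far does each level shift it from the level at which the structures were optimised?

In the reactant, the methylene carbon C1 carries boron B7, and B7 bears two methyl groups. C1 is also bonded to the carbonyl carbon C8, which holds the oxygen O6 and a benzene ring. That ring has a methoxy group on the carbon next to the one attached to C8. The reaction as drawn is `COc1ccccc1[C:8](=[O:6])[CH2:1][B:7](C)C>>COc1ccccc1[C:8]([O:6][B:7](C)C)=[CH2:1]`. As drawn, from left to right, this step is a 1,3-shift of boron from carbon to oxygen in an alpha-boryl ketone.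

Reading the two sides, B7-O6 forms and B7-C1 breaks in the same step. C1-C8 rises to a double bond, and C8-O6 drops to a single bond.

The saddle point and the minima on both sides were optimised at B3LYP-D3(BJ)/def2-SVP in gas phase. Every other level below is a single-point calculation on those structures. How high does the saddle point stand, and what energy separates the two sides? Unless something else is named, an energy here is an electronic energy at B3LYP-D3(BJ)/def2-SVP in the gas phase, and a barrier is counted from the reactant at its lowest located minimum. The calculation gives a barrier of 13.0 kcal/mol in electronic energy above the reactant at its lowest located minimum at B3LYP-D3(BJ)/def2-SVP in the gas phase. For the two sides, the structures yield a reaction energy of -12.3 kcal/mol in electronic energy between the separate, relaxed molecules of the two sides at B3LYP-D3(BJ)/def2-SVP in the gas phase.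

What happens to these two quantities at the other levels? Take first B3LYP/def2-SVP, which keeps the basis set of the optimisation. Its single points yield a barrier of 9.1 kcal/mol in electronic energy above the reactant at its lowest located minimum at B3LYP/def2-SVP//B3LYP-D3(BJ)/def2-SVP in the gas phase. Between the two sides stands a reaction energy of -15.3 kcal/mol in electronic energy between the separate, relaxed molecules of the two sides at B3LYP/def2-SVP//B3LYP-D3(BJ)/def2-SVP in the gas phase. Set against B3LYP-D3(BJ)/def2-SVP, B3LYP/def2-SVP//B3LYP-D3(BJ)/def2-SVP lowers the barrier, counted from the reactant at its lowest located minimum, by 3.8 kcal/mol, both in electronic energy in the gas phase.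

Next comes another basis set, with B3LYP/6-31G(d). The saddle point now lies at a barrier of 9.1 kcal/mol in electronic energy above the reactant at its lowest located minimum at B3LYP/6-31G(d)//B3LYP-D3(BJ)/def2-SVP in the gas phase. The two sides are separated by a reaction energy of -15.1 kcal/mol in electronic energy between the separate, relaxed molecules of the two sides at B3LYP/6-31G(d)//B3LYP-D3(BJ)/def2-SVP in the gas phase. Set against B3LYP-D3(BJ)/def2-SVP, B3LYP/6-31G(d)//B3LYP-D3(BJ)/def2-SVP lowers the barrier, counted from the reactant at its lowest located minimum, by 3.9 kcal/mol, both in electronic energy in the gas phase.

What does a change of basis set alone do to the level of the optimisation? The answer comes from B3LYP-D3(BJ)/def2-TZVP. Here the step has a barrier of 13.1 kcal/mol in electronic energy above the reactant at its lowest located minimum at B3LYP-D3(BJ)/def2-TZVP//B3LYP-D3(BJ)/def2-SVP in the gas phase. The two sides show a reaction energy of -13.5 kcal/mol in electronic energy between the separate, relaxed molecules of the two sides at B3LYP-D3(BJ)/def2-TZVP//B3LYP-D3(BJ)/def2-SVP in the gas phase. Set against B3LYP-D3(BJ)/def2-SVP, B3LYP-D3(BJ)/def2-TZVP//B3LYP-D3(BJ)/def2-SVP moves the barrier, counted from the reactant at its lowest located minimum, by 0.2 kcal/mol, which counts as about the same, both in electronic energy in the gas phase.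

The last level gives the step a barrier of 13.5 kcal/mol in electronic energy above the reactant at its lowest located minimum at ωB97X-D/def2-SVP//B3LYP-D3(BJ)/def2-SVP in the gas phase. For the two sides, the single points yield a reaction energy of -9.7 kcal/mol in electronic energy between the separate, relaxed molecules of the two sides at ωB97X-D/def2-SVP//B3LYP-D3(BJ)/def2-SVP in the gas phase. Set against B3LYP-D3(BJ)/def2-SVP, ωB97X-D/def2-SVP//B3LYP-D3(BJ)/def2-SVP moves the barrier, counted from the reactant at its lowest located minimum, by 0.6 kcal/mol, which counts as about the same, both in electronic energy in the gas phase.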